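`C[C@H](c1ccc(F)cc1)[CH:2]=[O+:7][BH-:4](C)C`

Notes to self on one saddle point and the several numbers it carries. Start at boron: B4 holds two methyl groups and the hydrogen H4, carries a formal negative charge, and is bonded to O7. O7 carries a formal positive charge and is doubly bonded to C2. C2 has one hydrogen of its own and sits next to a stereocentre bearing a methyl group, a hydrogen and a phenyl ring with fluorine para to the point of attachment. The reaction as drawn is `C[C@H](c1ccc(F)cc1)[CH:2]=[O+:7][BH-:4](C)C>>C[C@H](c1ccc(F)cc1)[CH2:2][O:7][B:4](C)C`.

Reading across: H4 leaves B4, so B4-H4 breaks, and the new bond H4-C2 forms. C2-O7 drops to a single bond, and both formal charges are gone on the right. The stereocentre is drawn alike on both sides.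

The step drawn here, read from left to right, is a hydride shift from boron to carbon in the Lewis adduct of a borane and a carbonyl compound.

Three things are open. How high is the barrier? From which minimum is it counted? How far does the number move from one level to another?

Unless something else is named, an energy here is an electronic energy at ωB97M-V/def2-TZVP on geometries from B3LYP-D3(BJ)/def2-SVP in the gas phase, and a barrier is counted from the reactant at its lowest located minimum. For this saddle point, the calculation gives a barrier in electronic energy above the reactant at its lowest located minimum at ωB97M-V/def2-TZVP//B3LYP-D3(BJ)/def2-SVP in the gas phase that comes to 12.5 kcal/mol.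

Now the zero. The minimum at the reactant end of the path is a starting point of its own. Taking that one, the same saddle point has a barrier in electronic energy above the minimum at the reactant end of the path at ωB97M-V/def2-TZVP//B3LYP-D3(BJ)/def2-SVP in the gas phase that comes to 10.6 kcal/mol.

Next, the level of theory, back on the lowest minimum as the zero. Keeping the structures of the saddle point and of the minima on both sides as B3LYP-D3(BJ)/def2-SVP gave them, the barrier in electronic energy above the reactant at its lowest located minimum in the gas phase is 13.6 kcal/mol at B3LYP-D3(BJ)/def2-SVP, 12.5 kcal/mol at M06-2X/def2-TZVP, 12.7 kcal/mol at PBE0-D3(BJ)/def2-SVP, 12.1 kcal/mol at ωB97X-D/6-311+G(d,p) and 12.5 kcal/mol at ωB97M-V/def2-TZVP.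

How far does each one sit from the level that made the geometries? Set against B3LYP-D3(BJ)/def2-SVP, M06-2X/def2-TZVP//B3LYP-D3(BJ)/def2-SVP lowers the barrier, counted from the reactant at its lowest located minimum, by 1.1 kcal/mol, both in electronic energy in the gas phase. Next, set against B3LYP-D3(BJ)/def2-SVP, PBE0-D3(BJ)/def2-SVP//B3LYP-D3(BJ)/def2-SVP moves the barrier, counted from the reactant at its lowest located minimum, by 0.9 kcal/mol, which counts as about the same, both in electronic energy in the gas phase. Finally, set against B3LYP-D3(BJ)/def2-SVP, ωB97X-D/6-311+G(d,p)//B3LYP-D3(BJ)/def2-SVP lowers the barrier, counted from the reactant at its lowest located minimum, by 1.5 kcal/mol, both in electronic energy in the gas phase.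

Where does the step lead? The right-hand side is `C[B:4](C)[O:7][CH2:2][C@H](C)c1ccc(F)cc1`, with boron now bearing only its two methyl groups and O7.

The step shows a reaction energy of -46.0 kcal/mol in electronic energy between the minima at the two ends of the path at B3LYP-D3(BJ)/def2-SVP in the gas phase. It also shows a reaction energy of -46.5 kcal/mol in electronic energy between the minima at the two ends of the path at ωB97M-V/def2-TZVP//B3LYP-D3(BJ)/def2-SVP in the gas phase.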